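Let us begin with what the forecaster could see, and what stayed hidden from it. It had the two drawn reactants, the drawn product, the list of bonds that change, and the question. It had no geometry, no energy and no orbital from any calculation. On the board we have `CC[CH:2]=[N+:9]=[N-:1].C/[CH:7]=[CH:5]/C=O>>CC[C@H:2]1[N:9]=[N:1][C@@H:7](C)[C@@H:5]1C=O`. For names, partner A is `CC[CH:2]=[N+:9]=[N-:1]`, which bears N1, C2 and N9, and partner B is `C/[CH:7]=[CH:5]/C=O`, which bears C5 and C7. Reading the drawing, C2-C5 forms and N1-C7 forms, and the product is a ring of five atoms with a nitrogen-nitrogen double bond. C2 carries the ethyl group, C7 the methyl group, and C5 the formyl group.

Now the reasoning from the drawing alone. The forecaster reasoned that the carbon end of the diazo compound carries the high-lying occupied orbital and that the enal would be the electrophilic side. It expected the carbon-carbon contact to be the tighter of the two at the saddle point, and it expected the nitrogen-carbon contact to be clearly the longer one. The forecaster argued that the methyl group on C7 should slow the approach of nitrogen to that carbon. For the barrier, the forecaster thought that the enthalpy cost would be small and that the entropy lost when two molecules become one would add the rest. For the position of the saddle point, the forecaster reasoned that turning two pi bonds into sigma bonds should release a good deal of free energy, and it expected long forming bonds to go with that.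

We turn to the optimised saddle point and walk through it slowly. The reacting atoms form a ring of five atoms there, with the enal s-trans, and the structure has a single imaginary frequency of 412i cm-1. We start with the carbon-carbon contact, where the calculation finds C2-C5 at 2.27 Å at the transition state. For that distance, the forecast of 2.20 Å for C2-C5 was 0.07 Å too short, which counts as a hit. Next to it stands the nitrogen-carbon contact, and the same structure has N1-C7 at 2.16 Å. The forecast of 2.60 Å for N1-C7 was 0.44 Å too long. The guess that the carbon-carbon contact would be the tighter of the two did not hold. For scale, the finished ring has C2-C5 at 1.54 Å at the product end of the path and N1-C7 at 1.50 Å.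

How do these two contacts move along the path? In the calculation the path runs in one stage, and along the path N1-C7 and C2-C5 change together. In the mode itself, of the stretching of the two forming bonds in the imaginary mode, C2-C5 makes up 53%.

Lengths are one measure; electrons are another. A word on definitions: the charges are IAO charges and the bond orders are of Wiberg's kind, in the IAO basis, at B3LYP-D3(BJ)/def2-SVP. With that settled, the bond order of C2-C5 at the transition state, 0.31, and that of N1-C7, 0.35, are about the same. Set against the finished bonds, on average the two forming bonds stand at 34% of their change in bond order at the transition state. On where the saddle point lies, the blind forecast that the transition state would be early holds: this is an early transition state.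

Which way does charge flow between the two molecules? On the orbital side, the gap from the HOMO of partner B to the LUMO of partner A at B3LYP-D3(BJ)/def2-SVP, 5.7 eV, is larger than the gap from the HOMO of partner A to the LUMO of partner B at B3LYP-D3(BJ)/def2-SVP, 4.1 eV. At the saddle point partner A has given up 0.14 e of charge at the transition state. On the dipole carbon we read -0.23 e on C2 at the reactant end of the path and -0.09 e on C2 at the transition state.

That leaves the energies, and we need a convention: unless something else is named, an energy here is a free energy (harmonic, 1 M) at ωB97M-V/def2-TZVP on geometries from B3LYP-D3(BJ)/def2-SVP in the gas phase, and a barrier is counted from the separated molecules. We can split the electronic part between the two molecules, and the 19.4 kcal/mol of electronic energy to distort partner A, the 7.5 kcal/mol of electronic energy to distort partner B and the electronic interaction energy of -19.1 kcal/mol between them add up to the barrier of 7.8 kcal/mol in electronic energy above the separated molecules at B3LYP-D3(BJ)/def2-SVP in the gas phase. Across the whole step the computed result is a reaction energy in free energy (harmonic, 1 M) between the separate, relaxed molecules of the two sides at ωB97M-V/def2-TZVP//B3LYP-D3(BJ)/def2-SVP in the gas phase that comes to -22.2 kcal/mol. For the climb itself we obtain a barrier in free energy (harmonic, 1 M) above the separated molecules at ωB97M-V/def2-TZVP//B3LYP-D3(BJ)/def2-SVP in the gas phase that comes to 23.9 kcal/mol. Against this value, the blind forecast of 22.0 kcal/mol for the barrier in free energy (harmonic, 1 M) above the separated molecules at ωB97M-V/def2-TZVP//B3LYP-D3(BJ)/def2-SVP in the gas phase was 1.9 kcal/mol too low, which counts as a hit.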